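I begin with two members, the chloro one and the hydrogen one. The chloro member I draw as `Cl[C:6]#[N+:2][O-:1].C[C:9](C)=[N:5]C(F)(F)F>>C[C:9]1(C)[O:1][N:2]=[C:6](Cl)[N:5]1C(F)(F)F`. The hydrogen member I draw as `[CH:6]#[N+:2][O-:1].C[C:9](C)=[N:5]C(F)(F)F>>C[C:9]1(C)[O:1][N:2]=[CH:6][N:5]1C(F)(F)F`. I compare the two drawings atom by atom. The skeleton is the same in both. Two bonds form: C6-N5 and O1-C9. The reacting atoms C6, N2, O1, C9 and N5 make a ring of five atoms at the transition state. N5-C9 drops to a single bond. C6-N2 is drawn triple on the left and double on the right.

Three more members belong here. They are bromo, `[O-:1][N+:2]#[C:6]Br`; methyl, `C[C:6]#[N+:2][O-:1]`; and trifluoromethyl, `[O-:1][N+:2]#[C:6]C(F)(F)F`. The partner stays the same in all five: `C[C:9](C)=[N:5]C(F)(F)F`, with two methyl groups on C9 and a trifluoromethyl group on N5. What varies is the group on C6. C6 is itself a reacting atom. The varied group sits right on it. The ring size is the same in all five members.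

I sort the members by the atom bound to C6. Chloro and bromo put a halogen atom there. Methyl and trifluoromethyl put a carbon atom there. The hydrogen member stands alone, with hydrogen there.

Two questions are now open. How high is each barrier? Which other quantity changes from member to member along with it? I take them in that order, one quantity at a time.

Energies come next. Unless something else is named, an energy here is an electronic energy at ωB97M-V/def2-TZVP on geometries from B3LYP-D3(BJ)/def2-SVP in the gas phase, and a barrier is counted from the separated molecules. Across the five members, in rising order of the barrier in electronic energy above the separated molecules at ωB97M-V/def2-TZVP//B3LYP-D3(BJ)/def2-SVP in the gas phase: the chloro member, 7.6 kcal/mol; the bromo member, 9.3 kcal/mol, and the methyl member, 9.3 kcal/mol, about the same; the trifluoromethyl member, 11.1 kcal/mol; the hydrogen member, 12.8 kcal/mol. Between them lies a range of 5.2 kcal/mol between the lowest and the highest value of the barrier in electronic energy above the separated molecules at ωB97M-V/def2-TZVP//B3LYP-D3(BJ)/def2-SVP in the gas phase in the series.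

Now I go to the transition state itself, and I want the state of the two new bonds there. For what comes next, the bond orders are of Wiberg's kind, in the IAO basis and the charges are IAO charges, at B3LYP-D3(BJ)/def2-SVP. I start with the overall position on the path. The transition state is early in all five members. How far has O1-C9 come in each member? In rising order of the share of its change in bond order that O1-C9 has made at the transition state: the trifluoromethyl member, 17%, and the chloro member, 21%, and the bromo member, 22%, and the hydrogen member, 22%, about the same; the methyl member, 29%. The other new bond is C6-N5. For the two members I began with, C6-N5 has covered 26% of the way to its product bond order at the transition state of the chloro member, and C6-N5 has covered 30% of the way to its product bond order at the transition state of the hydrogen member. The methyl member has its own fact to add: O1-C9 and C6-N5 are about equally far along at the transition state of the methyl member.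

I look next at the atom that carries the varied group. In rising order of the charge on C6 at the transition state: the bromo member, -0.07 e, and the hydrogen member, -0.07 e, about the same; the chloro member, -0.01 e, and the trifluoromethyl member, 0.00 e, about the same; the methyl member, 0.12 e. Does the charge on C6 go along with the barrier here?

Among the five members, in five of the seven pairs that differ in both, the lower barrier in electronic energy above the separated molecules at ωB97M-V/def2-TZVP//B3LYP-D3(BJ)/def2-SVP in the gas phase goes with the more positive charge on C6 at the transition state, in the other two with the more negative: the two do not go one way together; in two further pairs the barrier differs though that charge does not.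

Now the reaction energies. I leave the transition state and compare the two ends of each step, the separate molecules on each side. In rising order of the reaction energy in electronic energy between the separate, relaxed molecules of the two sides at ωB97M-V/def2-TZVP//B3LYP-D3(BJ)/def2-SVP in the gas phase: the chloro member, -51.4 kcal/mol; the bromo member, -48.1 kcal/mol; the trifluoromethyl member, -45.7 kcal/mol, and the methyl member, -44.9 kcal/mol, about the same; the hydrogen member, -43.8 kcal/mol. Does the reaction energy go along with the barrier here?

Among the five members, in every pair that differs in both, the lower barrier in electronic energy above the separated molecules at ωB97M-V/def2-TZVP//B3LYP-D3(BJ)/def2-SVP in the gas phase goes with the lower reaction energy between the separate, relaxed molecules of the two sides; in one further pair the barrier differs though the reaction energy does not.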